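`C[C:2](C)=[S+:7][O-:3].C[C:4]#[C:8]c1cc(F)cc(F)c1`

Two methyl groups sit on C2, a further methyl group sits on C4, and C8 bears a phenyl ring with fluorines at both meta positions, in `C[C:2](C)=[S+:7][O-:3].C[C:4]#[C:8]c1cc(F)cc(F)c1>>C[C:2]1(C)[S:7][O:3][C:4](C)=[C:8]1c1cc(F)cc(F)c1`. The step drawn here, read from left to right, is a 1,3-dipolar cycloaddition of a sulfine (a thiocarbonyl oxide) to an alkyne. The sulfine `C[C:2](C)=[S+:7][O-:3]` is a chain of three atoms: C2 is drawn with a double bond to S7, S7 carries the formal positive charge, and O3, bonded to S7, carries the formal negative charge. The alkyne `C[C:4]#[C:8]c1cc(F)cc(F)c1` has its triple bond between C4 and C8, and neither of these carbons bears a hydrogen. Its two ends differ: C4 has the methyl group and C8 has the aryl ring. The two end atoms of the sulfine chain, C2 and O3, are the ones that reach the alkyne. C2-C8 forms at the aryl-bearing carbon, and O3-C4 forms at the methyl-bearing carbon. Two bonds form, and no bond is drawn as breaking. At the saddle point, the reacting atoms form a ring of five atoms. C2-S7 drops to a single bond, and C8-C4 drops to a double bond. What is new in the product `C[C:4]1=[C:8](c2cc(F)cc(F)c2)[C:2](C)(C)[S:7][O:3]1` is a neutral ring with sulfur and oxygen as neighbours: C2 now bears S7, C8 and its two methyl groups, while C4 bears O3 and keeps a double bond to C8. Electronic energies in the gas phase, barriers from the complex of the two partners; both levels on geometries from B3LYP-D3(BJ)/def2-SVP. This step's barrier is 25.1 kcal/mol at B3LYP/def2-SVP and 23.2 kcal/mol at B3LYP-D3(BJ)/def2-SVP: it moves by -1.9 kcal/mol. The 50 steps of its class computed alike show -2.9 kcal/mol in the median for that change, eight of ten between -4.0 kcal/mol and -1.4 kcal/mol: this step lies inside that span. The rule to carry over to a next step of this class computed alike: barrier at B3LYP/def2-SVP plus the class's median gives the barrier at B3LYP-D3(BJ)/def2-SVP, within 1.5 kcal/mol for eight of ten or more of the steps counted. This step's own barriers, 25.1 kcal/mol at B3LYP/def2-SVP and 23.2 kcal/mol at B3LYP-D3(BJ)/def2-SVP, differ by 1.9 kcal/mol; adding the median gives 22.2 kcal/mol and leaves 1.0 kcal/mol: within the allowance. This step is one of the 50 steps counted.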